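Notes on this step, `C[CH:2]=[CH2:7].Fc1cc(F)cc([C:1](=[O:6])[O:3][OH:10])c1>>C[C@@H:2]1[CH2:7][O:10]1.Fc1cc(F)cc([C:1]([OH:6])=[O:3])c1`: C7-O10, C2-O10 and H10-O6 have to be made, and O10-H10 and O10-O3 have to be broken. As drawn, from left to right, this step is an epoxidation of an alkene by a peracid (the Prilezhaev reaction).

Reading the drawing: O10 is the peroxy oxygen carrying H10, and O3 is the peroxy oxygen bonded to C1. O10 leaves O3 and ends up bonded to both alkene carbons, C2 and C7, which gives a three-membered ring in the product. C2 carries the methyl group and C7 is the methylene end. H10 ends up on O6, the carbonyl oxygen of the peracid. On the acid side, C1-O6 drops to a single bond and O3-C1 rises to a double bond. On the alkene side, C7-C2 drops to a single bond. The difluorophenyl ring on C1 is drawn alike on both sides. Count: three bonds form, two break.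

All the geometries come from one level: the saddle point and the minima on both sides were optimised at B3LYP-D3(BJ)/def2-SVP, and every other level here is a single point on those geometries. Three things are open. How high is the barrier at the geometry's own level? What does each other level give for this same saddle point? And what is the gap between each of those values and the baseline?

Unless something else is named, barriers are counted from the separated molecules and given in electronic energy, in the gas phase, at B3LYP-D3(BJ)/def2-SVP. As the baseline, the calculation gives a barrier that comes to 11.0 kcal/mol in electronic energy above the separated molecules at B3LYP-D3(BJ)/def2-SVP in the gas phase. The sibling level, same name apart from the basis set, has a barrier that comes to 11.8 kcal/mol in electronic energy above the separated molecules at B3LYP-D3(BJ)/def2-TZVP//B3LYP-D3(BJ)/def2-SVP in the gas phase. Next in line, on those geometries, comes a barrier that comes to 15.1 kcal/mol in electronic energy above the separated molecules at PBE0-D3(BJ)/def2-TZVP//B3LYP-D3(BJ)/def2-SVP in the gas phase. The two levels with omega in their names come one at a time, and the calculation assigns the first of them a barrier that comes to 21.1 kcal/mol in electronic energy above the separated molecules at ωB97M-V/def2-TZVP//B3LYP-D3(BJ)/def2-SVP in the gas phase. Its partner has a barrier that comes to 21.1 kcal/mol in electronic energy above the separated molecules at ωB97X-D/def2-TZVP//B3LYP-D3(BJ)/def2-SVP in the gas phase. The remaining level carries a barrier that comes to 23.0 kcal/mol in electronic energy above the separated molecules at M06-2X/6-31G(d)//B3LYP-D3(BJ)/def2-SVP in the gas phase.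

Now the reaction energies, same six levels, same order. The baseline is a -49.3 kcal/mol reaction energy in electronic energy between the separate, relaxed molecules of the two sides at B3LYP-D3(BJ)/def2-SVP in the gas phase. The sibling has a -47.0 kcal/mol reaction energy in electronic energy between the separate, relaxed molecules of the two sides at B3LYP-D3(BJ)/def2-TZVP//B3LYP-D3(BJ)/def2-SVP in the gas phase. Next in line stands a -52.3 kcal/mol reaction energy in electronic energy between the separate, relaxed molecules of the two sides at PBE0-D3(BJ)/def2-TZVP//B3LYP-D3(BJ)/def2-SVP in the gas phase. The omega pair starts with a -51.1 kcal/mol reaction energy in electronic energy between the separate, relaxed molecules of the two sides at ωB97M-V/def2-TZVP//B3LYP-D3(BJ)/def2-SVP in the gas phase. Its partner has a -52.3 kcal/mol reaction energy in electronic energy between the separate, relaxed molecules of the two sides at ωB97X-D/def2-TZVP//B3LYP-D3(BJ)/def2-SVP in the gas phase. The remaining level carries a -55.5 kcal/mol reaction energy in electronic energy between the separate, relaxed molecules of the two sides at M06-2X/6-31G(d)//B3LYP-D3(BJ)/def2-SVP in the gas phase.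

Back to the barrier for the third question, the gaps to the baseline, again in the same order. For the sibling, set against B3LYP-D3(BJ)/def2-SVP, B3LYP-D3(BJ)/def2-TZVP//B3LYP-D3(BJ)/def2-SVP moves the barrier, counted from the separated molecules, by 0.8 kcal/mol: the two values count as about the same; both barriers are in electronic energy in the gas phase. For the next level, set against B3LYP-D3(BJ)/def2-SVP, PBE0-D3(BJ)/def2-TZVP//B3LYP-D3(BJ)/def2-SVP raises the barrier, counted from the separated molecules, by 4.1 kcal/mol; both barriers are in electronic energy in the gas phase. For the omega pair, set against B3LYP-D3(BJ)/def2-SVP, ωB97M-V/def2-TZVP//B3LYP-D3(BJ)/def2-SVP raises the barrier, counted from the separated molecules, by 10.1 kcal/mol; both barriers are in electronic energy in the gas phase. Its partner reads the same way: set against B3LYP-D3(BJ)/def2-SVP, ωB97X-D/def2-TZVP//B3LYP-D3(BJ)/def2-SVP raises the barrier, counted from the separated molecules, by 10.1 kcal/mol; both barriers are in electronic energy in the gas phase. For the remaining level, set against B3LYP-D3(BJ)/def2-SVP, M06-2X/6-31G(d)//B3LYP-D3(BJ)/def2-SVP raises the barrier, counted from the separated molecules, by 12.0 kcal/mol; both barriers are in electronic energy in the gas phase.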